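Take this step and read off the groups around its reacting atoms: `CC[C:1]#[N+:8][CH2-:9].C/[CH:7]=[CH:2]\OC(F)(F)F>>CC[C:1]1=[N:8][CH2:9][C@H:7](C)[C@@H:2]1OC(F)(F)F`. As drawn, from left to right, this step is a 1,3-dipolar cycloaddition of a nitrile ylide to an alkene.

What sits at C1? An ethyl group, and C1 carries a triple bond to N8, which bears the formal positive charge. Next to N8 stands C9, a methylene end with the formal negative charge. In the alkene, the double-bonded carbons are C7 and C2: C7 bears a methyl group and a hydrogen, while C2 bears a hydrogen and the oxygen of a trifluoromethoxy group. As drawn, the methyl group and that oxygen stand on the same side of the double bond. Which bonds change? C1-C2 forms, joining the ethyl-bearing carbon of the ylide to the oxygen-bearing carbon of the alkene. C9-C7 forms, joining the methylene end to the methyl-bearing carbon. C2-C7 drops to a single bond. And what do you get? A five-membered ring of C1, N8, C9, C7 and C2, with a double bond between C1 and N8 and neither formal charge left. C7 and C2 are drawn as stereocentres in the product.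

Every barrier here is an electronic energy at B3LYP-D3(BJ)/def2-SVP; the structures are the gas-phase ones throughout, and a solvent model is laid on them in single-point calculations; barriers are heights above the separated molecules. For this step the calculation gives a barrier of 4.7 kcal/mol in the gas phase and of 5.7 kcal/mol in a conductor-like polarizable continuum model of toluene; the shift with the change of medium is +1.0 kcal/mol. In the class as counted, 166 steps, the same change of medium shifts the barrier by +1.0 kcal/mol in the median, and by +0.5 kcal/mol to +1.5 kcal/mol in eight of ten; this step is one of the counted; it lies within that span. Should a further step of the class come up, add 1.0 kcal/mol to the value in the gas phase, and the result estimates that step's barrier in the conductor-like model of toluene, the margin being 0.5 kcal/mol (so far does the span reach from its median); no error of a continuum model is in that margin, only the spread of the shift. Put to this step, the rule gives 4.7 kcal/mol plus 1.0 kcal/mol, or 5.7 kcal/mol: to the tenth the barrier computed in the conductor-like model of toluene; without the 1.0 kcal/mol of the rule the gap is 1.0 kcal/mol.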